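`FC(F)(F)Oc1ccc[c:5]([N:8]=[N+:1]=[N-:3])[n:6]1>>FC(F)(F)Oc1ccc[c:5]2[n:8][n:1][n:3][n:6]12`

`c1cc(-c2ccoc2)[n:6][c:5]([N:8]=[N+:1]=[N-:3])c1>>c1cc(-c2ccoc2)[n:6]2[n:3][n:1][n:8][c:5]2c1`

Each of the two reactions drawn here, read from left to right, is an azide-tetrazole ring closure.

Both reactions start from the same core, a pyridine ring with an azide group on C5, the ring carbon next to ring nitrogen N6. The azide chain runs from C5 through N8 and N1 to the terminal N3; as drawn, N1 carries a positive formal charge and N3 a negative one. In the trifluoromethoxy member and in the 3-furyl member alike, the chain closes back onto the ring: N6-N3 forms, and no bond breaks as drawn. C5-N8, single in the azide, gains double-bond character. The one group that is changed stands on the other ring carbon bonded to N6, next to an atom that gains a bond, and it takes part in no bond change as drawn. In the trifluoromethoxy member this group is joined to that carbon through its oxygen; in the 3-furyl member it is a furan ring joined through its carbon at position three. Each product is a bicycle with no formal charges. A five-membered tetrazole ring is fused to a six-membered ring. The two rings share C5 and N6. The changed group stays on the six-membered ring.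

Each structure is the one optimised at B3LYP-D3(BJ)/def2-SVP, whatever the level of its energy; the kind of energy and the medium stay the same throughout: electronic energy, in the gas phase; both members' barriers are counted from the reactant at its lowest located minimum; two barriers that lie 1.0 kcal/mol or less apart count as too close to call. At M06-2X/def2-TZVP the calculation gives 28.2 kcal/mol for the trifluoromethoxy member and 22.8 kcal/mol for the 3-furyl member, a gap of 5.4 kcal/mol with the 3-furyl member as the lower. The trifluoromethoxy member comes to a barrier of 24.8 kcal/mol at ωB97M-V/def2-TZVP, the 3-furyl member to one of 19.5 kcal/mol: the two lie 5.3 kcal/mol apart, and the 3-furyl member has the lower barrier. The change from M06-2X/def2-TZVP to ωB97M-V/def2-TZVP moves the trifluoromethoxy member's barrier by -3.4 kcal/mol and the 3-furyl member's by -3.3 kcal/mol; the 3-furyl member's barrier less the trifluoromethoxy member's makes a gap of -5.4 kcal/mol before the change and of -5.3 kcal/mol after, a move of 0.1 kcal/mol. Among 424 counted pairs that 368 reactions of the class form, the sizes of the moves have these medians: 3.5 kcal/mol for a barrier, 0.1 kcal/mol for a gap; for eight of ten gaps the move is 0.1 kcal/mol or less; 58 of the pairs have a gap that is called at M06-2X/def2-TZVP: at ωB97M-V/def2-TZVP the order is kept in 51 of these, turned round in none and too close to call in 7; this pair is among those counted. Turning to a further pair of the class, what the gap is at M06-2X/def2-TZVP serves as the estimate at ωB97M-V/def2-TZVP, and eight of ten stay within 0.1 kcal/mol of that; the barriers themselves move at least twice as far: 3.5 kcal/mol in the median against 0.1 kcal/mol; how true either level is lies outside these numbers. This pair's own move of the gap, 0.1 kcal/mol, lies within the 0.1 kcal/mol that covers eight cases of ten; and the order stands: the lower barrier is the 3-furyl member's at M06-2X/def2-TZVP and at ωB97M-V/def2-TZVP.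

How often such an estimate holds was counted on some computed cases of the class; for further cases it may hold less often.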